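`Brc1ccc([CH2:8][OH:5])cc1.C1CC1[CH:3]=[O:7]`

On the left of the scheme, C8 carries a benzene ring with a bromine at the position opposite, and the same carbon also holds O5 and H8, with H5 sitting on O5. In the second molecule, C3 carries a cyclopropyl ring and is joined to O7 by a double bond. The reaction as drawn is `Brc1ccc([CH2:8][OH:5])cc1.C1CC1[CH:3]=[O:7]>>Brc1ccc([CH:8]=[O:5])cc1.C1CC1[CH2:3][OH:7]`. The step drawn here, read from left to right, is an uncatalysed transfer of two hydrogens from an alcohol to a carbonyl group. H8 leaves C8 for C3, and H5 leaves O5 for O7. H8-C8 and O5-H5 break, while H8-C3 and H5-O7 form. C8-O5 rises to a double bond, and C3-O7 drops to a single bond.

From these structures alone, the forecaster pictured both hydrogens crossing between the partners in one event. The forecaster reasoned that two neutral molecules with no metal or base at hand would have to break a strong carbon-hydrogen bond and a strong oxygen-hydrogen bond at once. In the forecaster's view the shift of H5 would do little to soften the transfer of H8. The forecaster concluded that the step would be costly. H5 was expected to be the cheaper and more mobile of the two hydrogens. The transfer of H8 should need C8 and C3 to approach closely, so H5-O7 should change before H8-C3. The forecaster judged the overall change to be close to neutral in energy, and it concluded that the transition state would sit midway, neither early nor late. It expected a single saddle point with no intermediate, and therefore a path in one stage.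

Unless something else is named, barriers are counted from the complex of the two partners and given in electronic energy, in the gas phase, at B3LYP-D3(BJ)/def2-SVP. The charges are IAO charges and the bond orders are of Wiberg's kind, in the IAO basis. The atoms to watch along the path are H5 and H8. 27% of the way along the stretch of the path in which the bonds change, the electronic energy at B3LYP-D3(BJ)/def2-SVP in the gas phase lies 21.7 kcal/mol above the complex of the two partners; H8-C3 measures 1.66 Å (bond order 0.13), H5-O7 measures 1.46 Å (0.18), H8-C8 measures 1.13 Å (0.79), O5-H5 measures 0.99 Å (0.69). Where does the transition state lie? The transition state is reached at 47% of the stretch of the path in which the bonds change. The blind forecast that the transition state would be central holds: early or late is judged here by the bond orders: on average the four forming and breaking bonds have come 50% of their way at the transition state (early under 40%, late over 60%), which makes it central; the place on the way, in per cent of the stretch, is a second measure. For H8 between C8 and C3, and for H5 between O5 and O7, the calculation adds a further point: 49% of the way along the stretch of the path in which the bonds change, the electronic energy at B3LYP-D3(BJ)/def2-SVP in the gas phase lies 33.0 kcal/mol above the complex of the two partners; H8-C3 measures 1.32 Å (bond order 0.50), H5-O7 measures 1.15 Å (0.49), H8-C8 measures 1.38 Å (0.41), O5-H5 measures 1.24 Å (0.39). The path goes on beyond the point at 49% of that stretch: the energy there is still 28.2 kcal/mol above the minimum at the product end of the path. The calculation gives a 4.8 kcal/mol reaction energy in electronic energy between the minima at the two ends of the path at B3LYP-D3(BJ)/def2-SVP in the gas phase.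

Do the bonds change together or one after the other? H8-C3, H5-O7, H8-C8 and O5-H5 are about equally far along at the transition state. For the two forming bonds, H5-O7 is half changed at 47% of the stretch of the path in which the bonds change, and H8-C3 is half changed at 48% of that stretch. For the sequence, the blind forecast that H5-O7 would change before H8-C3 along the path stays open: the calculation does not settle it. The forecast that the path would run in one stage holds: along the path the bonds change in one stage.

How high is the saddle point? The higher level of the two gives a barrier of 38.5 kcal/mol in electronic energy above the complex of the two partners at ωB97M-V/def2-TZVP//B3LYP-D3(BJ)/def2-SVP in the gas phase. The path itself has a barrier of 33.4 kcal/mol in electronic energy above the complex of the two partners at B3LYP-D3(BJ)/def2-SVP in the gas phase. The blind forecast of 40.0 kcal/mol for the barrier in electronic energy above the complex of the two partners at B3LYP-D3(BJ)/def2-SVP in the gas phase proved 6.6 kcal/mol too high.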